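Which bonds are new on the product side of `C[C:3](C)=[S+:7][O-:5].C[C:9]#[C:1]c1ccccn1>>C[C:3]1(C)[S:7][O:5][C:1](c2ccccn2)=[C:9]1C`, which are gone, and what sits at the reacting atoms?

Two methyl groups sit on C3, one methyl group sits on C9, and C1 carries a pyridine ring, bonded through the ring carbon next to the ring nitrogen. The step drawn here, read from left to right, is a 1,3-dipolar cycloaddition of a sulfine (a thiocarbonyl oxide) to an alkyne.

The left side holds two molecules. The sulfine `C[C:3](C)=[S+:7][O-:5]` has a double bond between C3 and S7; S7 bears a formal positive charge, and O5, bonded to S7 alone, bears a formal negative charge. The alkyne `C[C:9]#[C:1]c1ccccn1` has its triple bond between C9 and C1. The right side holds one molecule, `C[C:9]1=[C:1](c2ccccn2)[O:5][S:7][C:3]1(C)C`, with a five-membered ring of C3, S7, O5, C1 and C9 and no formal charges. Two bonds form: C3-C9 joins the sulfine carbon to the alkyne carbon that bears the methyl group, and O5-C1 joins the sulfine oxygen to the alkyne carbon that bears the pyridine ring. No bond between labelled atoms is gone. C3-S7 drops to a single bond. C9-C1, a triple bond on the left, is the double bond of the new ring.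

Only the level of the energy changes: the geometries are those of B3LYP-D3(BJ)/def2-SVP; each reaction energy is taken between the separate, relaxed molecules of the two sides; the energies are electronic, in the gas phase. At B3LYP-D3(BJ)/def2-SVP this step's reaction energy is -58.6 kcal/mol; at ωB97M-V/def2-TZVP it is -47.2 kcal/mol; that is a shift of +11.4 kcal/mol. For this class (679 counted steps), the median shift is +11.6 kcal/mol, with eight of ten between +9.0 kcal/mol and +13.7 kcal/mol; this step, one of those counted, lies inside that span. For a further step of this class, its reaction energy at B3LYP-D3(BJ)/def2-SVP plus 11.6 kcal/mol stands for the one at ωB97M-V/def2-TZVP, allowing 2.6 kcal/mol (how far the span above reaches from its median); it is the shift's spread that the margin measures: how near either level comes to the true value is another matter. For this step the rule yields -58.6 kcal/mol plus 11.6 kcal/mol, that is -47.0 kcal/mol; at ωB97M-V/def2-TZVP the calculation gives -47.2 kcal/mol, 0.2 kcal/mol away, inside the margin.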